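Question: which bonds change in `CC(C)N=[C:7]=[N:8]C.[O:4]=[CH:1][OH:5]>>CC(C)/N=[C:7](/[NH:8]C)[O:4][CH:1]=[O:5]`, what does the transition state look like and how high is the barrier?

C7 stands between two nitrogens, N8 with a methyl group and the other nitrogen with an isopropyl group, and both are drawn double to C7. O5 carries H5, O4 is drawn double to C1, and C1 carries one hydrogen. Partner A is `C[N:8]=[C:7]=NC(C)C`, which bears C7 and N8, and partner B is `[O:4]=[CH:1][OH:5]`, which bears C1, O4, O5 and H5. As drawn, from left to right, this step is an addition of a carboxylic acid to a carbodiimide over a ring of six, giving the O-acylisourea.

Two bonds form, N8-H5 and C7-O4, and one breaks, O5-H5. In the drawing, C1-O5 rises to a double bond, while O4-C1 and N8-C7 each drop to a single bond. In the product, C7 carries O4, N8 carries the former H5 and a methyl group, and C1 keeps its hydrogen and O5. The nitrogen with the isopropyl group stays double to C7.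

How long are the three forming and breaking bonds at the saddle point? The optimised structure has N8-H5 at 1.12 Å and C7-O4 at 2.14 Å and O5-H5 at 1.43 Å at the transition state. Charges are IAO charges and bond orders are Wiberg bond orders in the IAO basis, at B3LYP-D3(BJ)/def2-SVP.

How far has each come? Of the two bonds at H5, O5-H5 stands at 68% of its change in bond order at the transition state, and N8-H5 stands at 66% of its change in bond order. At the other new bond, C7-O4 stands at 23% of its change in bond order. Over the path as a whole, along the path C7-O4 lags behind N8-H5, and along the path O5-H5 and N8-H5 change together. Where between the two ends does this structure lie? The saddle point is central, and the three forming and breaking bonds have made 52% of their change in bond order on average at the transition state. In how many stages does the path run? The path runs in one stage.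

Which partner gives up charge on the way? Partner A has given up 0.28 e of charge at the transition state, and partner B has taken up 0.28 e of charge at the transition state.

The energies come next. Unless something else is named, barriers are counted from the complex of the two partners and given in free energy (low modes after Grimme, 1 atm), in the gas phase, at ωB97M-V/def2-TZVP//B3LYP-D3(BJ)/def2-SVP. What does it cost, in electronic energy, to bend each partner into its shape at the transition state? The electronic distortion energy of partner B at B3LYP-D3(BJ)/def2-SVP in the gas phase, 50.6 kcal/mol, is larger than that of partner A, 14.4 kcal/mol. Against this stands an electronic interaction energy of -66.5 kcal/mol between the two distorted partners at the transition state at B3LYP-D3(BJ)/def2-SVP in the gas phase.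

How high is the barrier? The calculation gives a barrier that comes to 16.3 kcal/mol in free energy (low modes after Grimme, 1 atm) above the complex of the two partners at ωB97M-V/def2-TZVP//B3LYP-D3(BJ)/def2-SVP in the gas phase.

Where does the step end? For the product `CN/C(=N/C(C)C)OC=O`, the calculation arrives at a reaction energy that comes to -0.9 kcal/mol in free energy (low modes after Grimme, 1 atm) between the minima at the two ends of the path at ωB97M-V/def2-TZVP//B3LYP-D3(BJ)/def2-SVP in the gas phase.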